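Which bonds are made and broken in the step `COc1ccc(/[N:3]=[CH:8]/[CH:2]=[CH:1]\[O:9][C:6](C)=O)cc1>>COc1ccc([N:3](/[CH:8]=[CH:2]\[CH:1]=[O:9])[C:6](C)=O)cc1`, and what is each molecule on its two sides?

N3-C6 has to form and O9-C6 has to break. As drawn, from left to right, this step is a 1,5-shift of an acyl group from oxygen to nitrogen.

The reactant is an open-chain molecule that is both an imine and an enol ester. N3 carries a para-methoxyphenyl ring and is joined by a double bond to C8. C8 bears one hydrogen and is tied by a single bond to C2. C2 also bears one hydrogen and is joined by a double bond to C1. C1 bears one hydrogen as well and is tied by a single bond to O9. O9 is the ester oxygen of an acetate: C6 holds a methyl group and a doubly bonded oxygen of its own, and its third bond runs to O9.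

The product is an amide and an aldehyde in one molecule. N3 has three substituents, namely the aryl ring, C6 and C8, and C6 is the carbonyl carbon of the amide. N3-C8 drops to a single bond and C8-C2 rises to a double bond, and the new alkene unit stands directly on the amide nitrogen. C2-C1 drops to a single bond and C1-O9 rises to a double bond. C1 is the aldehyde carbon and O9 the aldehyde oxygen, and O9 has lost its acyl group.

By reaction energy is meant the difference between the reactant and the product, each at its lowest located minimum; the geometries come from B3LYP-D3(BJ)/def2-SVP and stay the same at both levels; the comparison is of electronic energies in the gas phase. At B3LYP-D3(BJ)/def2-SVP this step's reaction energy is -6.6 kcal/mol; at ωB97M-V/def2-TZVP it is -5.8 kcal/mol; the shift is +0.8 kcal/mol. In this class, with 156 steps counted, the same change of level shifts the reaction energy by +2.6 kcal/mol in the median, by +0.7 kcal/mol to +3.4 kcal/mol in eight of ten; this step is among those counted and lies inside that span. Given a further step of the class, the reaction energy at ωB97M-V/def2-TZVP is estimated as the one at B3LYP-D3(BJ)/def2-SVP plus 2.6 kcal/mol; the margin is 1.9 kcal/mol, as far as that span reaches from the median; the margin is on the shift between the two levels alone, not on how accurate either level is. For this step the rule yields -6.6 kcal/mol plus 2.6 kcal/mol, that is -4.0 kcal/mol; the calculation at ωB97M-V/def2-TZVP has -5.8 kcal/mol; 1.8 kcal/mol apart, inside the margin.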